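`C[NH:1][C:10]1(N)[NH:9][N:8]1[CH:7]=[C:6]=[NH:2]`

Three sigma bonds carry this rearrangement: N1-C6 forms, while N8-N9 breaks and N1-C10 breaks. The reactant `C[NH:1][C:10]1(N)[NH:9][N:8]1[CH:7]=[C:6]=[NH:2]` holds a three-membered ring made of C10, N9 and N8. C10 bears, outside that ring, an amino group and the methylamino nitrogen N1. N8 bears the chain that begins at C7 and runs through C6 to the terminal nitrogen N2, with double bonds drawn on both sides of C6. In the product `[H]/[N:2]=[C:6](/[CH:7]=[N:8]\[C:10](N)=[N:9]/[H])[NH:1]C` the small ring is gone and the methylamino group stands on C6. The drawn structures show what goes with this migration: C6-C7 drops to a single bond, C7-N8 rises to a double bond, and C10-N9 rises to a double bond. The whole change reads `C[NH:1][C:10]1(N)[NH:9][N:8]1[CH:7]=[C:6]=[NH:2]>>[H]/[N:2]=[C:6](/[CH:7]=[N:8]\[C:10](N)=[N:9]/[H])[NH:1]C`. At the saddle point six of the seven labelled atoms form a ring, and one changing bond lies outside it.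

The drawings leave several things open. Where on the path does the energy reach its top, and how high is it? How do the three sigma bonds stand at that place? Does the ring bond N8-N9 open before the migrating nitrogen leaves C10, or the other way round?

Two conventions are needed to follow the path. For the energies, barriers are counted from the minimum at the reactant end of the path; unless something else is named they are given in electronic energy, in the gas phase, at B3LYP-D3(BJ)/def2-SVP. For the bonds, by bond order is meant the Wiberg bond order in the IAO basis.

The place to look at is the top of the profile, where N1 faces C6 across the chain while the small ring is still drawn closed. The computed path shows that at 24% of the stretch of the path in which the bonds change the electronic energy at B3LYP-D3(BJ)/def2-SVP in the gas phase is 9.0 kcal/mol above the minimum at the reactant end of the path, with N1-C6 at 2.04 Å (bond order 0.34), N8-N9 at 1.91 Å (0.59), N1-C10 at 1.47 Å (0.92). The climb to this place is a barrier in electronic energy above the minimum at the reactant end of the path at B3LYP-D3(BJ)/def2-SVP in the gas phase that comes to 9.0 kcal/mol. A single-point energy on the same geometries yields a barrier in electronic energy above the minimum at the reactant end of the path at ωB97M-V/def2-TZVP//B3LYP-D3(BJ)/def2-SVP in the gas phase that comes to 16.8 kcal/mol.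

What remains is the sequence of the two bonds that have to be given up, one inside the small ring and one outside it. On this question, along the path N8-N9 changes before N1-C10.

The last thing to inspect is the product end, where the methylamino nitrogen has changed its carbon partner and the two nitrogens of the former ring stand apart. In the calculation, at 99% of the stretch of the path in which the bonds change the electronic energy at B3LYP-D3(BJ)/def2-SVP in the gas phase is 52.9 kcal/mol below the minimum at the reactant end of the path, with N1-C6 at 1.39 Å (bond order 1.07), N8-N9 at 2.36 Å (0.10), N1-C10 at 2.29 Å (0.07).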